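In `CC/[CH:5]=[N+:1](/C)[CH2-:6]`, C5 carries an ethyl group, C6 is a bare methylene end, and N1 between them bears a methyl group and the formal positive charge. In `C[C:8](CC#N)=[CH2:3]`, C8 carries a methyl group and a cyanomethyl group, while C3 is an unsubstituted methylene end. The cyano group stands one methylene away from C8. The product is `CC[C@@H:5]1[N:1](C)[CH2:6][CH2:3][C@:8]1(C)CC#N`. Two bonds form, C5-C8 and C6-C3, and they close a ring of five atoms. As drawn, from left to right, this step is a 1,3-dipolar cycloaddition of an azomethine ylide to an alkene.

The forecaster reasoned that the dipole would be high in energy and strongly nucleophilic, so the intrinsic barrier should be low. It reasoned that the methylene would insulate the cyano group from the alkene, and it judged that a fully substituted C8 would add cost. The barrier in electronic energy should reflect that balance. The forecaster reasoned that two pi bonds would turn into two sigma bonds and that the charges of the ylide would be quenched, and it expected a gain in energy from both. It expected the new ring and the substituted centres C5 and C8 to reduce that gain somewhat.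

Here the level is ωB97M-V/def2-TZVP//B3LYP-D3(BJ)/def2-SVP in the gas phase, energies are told in electronic energy and a barrier is measured from the separated molecules, save where something else is named. The calculation gives a barrier that comes to 3.8 kcal/mol above the separated molecules, in electronic energy at ωB97M-V/def2-TZVP//B3LYP-D3(BJ)/def2-SVP in the gas phase. The blind forecast of 12.0 kcal/mol for the barrier in electronic energy above the separated molecules at ωB97M-V/def2-TZVP//B3LYP-D3(BJ)/def2-SVP in the gas phase was 8.2 kcal/mol too high.

Zero-point energy is the vibrational energy that a molecule keeps even at absolute zero. Adding that term yields a barrier that comes to 6.2 kcal/mol above the separated molecules, in electronic energy with zero-point energy at ωB97M-V/def2-TZVP//B3LYP-D3(BJ)/def2-SVP in the gas phase. Enthalpy brings a barrier that comes to 5.4 kcal/mol above the separated molecules, in enthalpy at ωB97M-V/def2-TZVP//B3LYP-D3(BJ)/def2-SVP in the gas phase. The step to free energy leads to a barrier that comes to 19.8 kcal/mol above the separated molecules, in free energy (harmonic, 1 atm) at ωB97M-V/def2-TZVP//B3LYP-D3(BJ)/def2-SVP in the gas phase. Treating the low modes after Grimme produces a barrier that comes to 20.1 kcal/mol above the separated molecules, in free energy (low modes after Grimme, 1 atm) at ωB97M-V/def2-TZVP//B3LYP-D3(BJ)/def2-SVP in the gas phase. The standard state is the next term, and the harmonic treatment there shows a barrier that comes to 17.9 kcal/mol above the separated molecules, in free energy (harmonic, 1 M) at ωB97M-V/def2-TZVP//B3LYP-D3(BJ)/def2-SVP in the gas phase. The low-mode treatment at that standard state arrives at a barrier that comes to 18.2 kcal/mol above the separated molecules, in free energy (low modes after Grimme, 1 M) at ωB97M-V/def2-TZVP//B3LYP-D3(BJ)/def2-SVP in the gas phase.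

The count can also start from the complex that the two partners form. From that zero, the computed electronic energy shows a barrier that comes to 7.6 kcal/mol above the complex of the two partners, in electronic energy at ωB97M-V/def2-TZVP//B3LYP-D3(BJ)/def2-SVP in the gas phase. The same zero yields a barrier that comes to 10.3 kcal/mol above the complex of the two partners, in free energy (low modes after Grimme, 1 M) at ωB97M-V/def2-TZVP//B3LYP-D3(BJ)/def2-SVP in the gas phase.

Next comes the distance between the two zeros. Counted from the complex of the two partners the barrier in electronic energy at B3LYP-D3(BJ)/def2-SVP in the gas phase is 5.6 kcal/mol higher than counted from the separated molecules. The depth of the complex is no sharp number here: in a double-zeta basis close partners borrow each other's basis functions, and that lowers both the complex and the transition state by a few kcal/mol against the separated molecules.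

The path leads on to the product. The step ends with a reaction energy of -60.2 kcal/mol between the minima at the two ends of the path, in electronic energy at B3LYP-D3(BJ)/def2-SVP in the gas phase. The calculation also has a reaction energy of -67.0 kcal/mol between the minima at the two ends of the path, in electronic energy at ωB97M-V/def2-TZVP//B3LYP-D3(BJ)/def2-SVP in the gas phase. Its counterpart is a reaction energy of -70.7 kcal/mol between the separate, relaxed molecules of the two sides, in electronic energy at ωB97M-V/def2-TZVP//B3LYP-D3(BJ)/def2-SVP in the gas phase. The blind forecast of -44.0 kcal/mol for the reaction energy in electronic energy between the separate, relaxed molecules of the two sides at ωB97M-V/def2-TZVP//B3LYP-D3(BJ)/def2-SVP in the gas phase was 26.7 kcal/mol too high.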